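Take nothing on trust and begin with the drawing: `CC/[CH:9]=[N+:8](/C)[O-:3].C[C:7](C)=[CH:6]C(F)F>>CC[C@@H:9]1[N:8](C)[O:3][C:7](C)(C)[C@@H:6]1C(F)F`. In the left-hand partner, C9 carries an ethyl group and one hydrogen and is joined by a double bond to N8. N8 carries a methyl group and O3; it bears the formal positive charge and O3 the formal negative one. In the right-hand partner, C7 carries two methyl groups, C6 carries one hydrogen and the difluoromethyl group, and a double bond joins C6 to C7. The drawing pairs C9 with C6, the carbon with the difluoromethyl group, and O3 with C7, the carbon with the two methyl groups. C9-C6 forms, O3-C7 forms, C9-N8 drops to a single bond and C6-C7 drops to a single bond. The product holds a five-membered ring of three carbons, one nitrogen and one oxygen, with the oxygen beside the nitrogen. In that ring the ethyl group still stands on C9, a methyl group on N8, the two methyl groups on C7 and the difluoromethyl group on C6.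

The step drawn here, read from left to right, is a 1,3-dipolar cycloaddition of a nitrone to an alkene.

The transition state on this path has the exo shape. A drawing gives no energies and no distances, so the calculation has to supply them. The level is B3LYP-D3(BJ)/def2-SVP in the gas phase, the energies are given in electronic energy and a barrier is counted from the complex of the two partners, unless something else is named. The bond orders are of Wiberg's kind, in the IAO basis.

Take C9 and C6, then O3 and C7: how far apart do they stand near the reactant end? Once 1% of the stretch of the path in which the bonds change lies behind, the electronic energy at B3LYP-D3(BJ)/def2-SVP in the gas phase has come to 8.2 kcal/mol above the complex of the two partners; C9-C6 measures 2.80 Å (bond order 0.04), O3-C7 measures 2.58 Å (0.05).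

Where does the transition state lie? The transition state lies at 50% of the stretch of the path in which the bonds change. How far have the bond changes themselves come there? Judged by how far the bond changes have come at the transition state, 37% on average (under 40% early, over 60% late), the transition state is early; the per cent of the stretch says where it lies on the way, which is another measure. How high does it stand? The calculation finds a barrier of 18.6 kcal/mol in electronic energy above the complex of the two partners at B3LYP-D3(BJ)/def2-SVP in the gas phase. Beside it stands a barrier of 21.8 kcal/mol in electronic energy above the complex of the two partners at ωB97M-V/def2-TZVP//B3LYP-D3(BJ)/def2-SVP in the gas phase.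

Do C9-C6 and O3-C7 change together, or one after the other? Along the path C9-C6 and O3-C7 change together. Is either of the two bonds ahead at the transition state? C9-C6 and O3-C7 are about equally far along at the transition state. And at which point of the stretch does each reach its midpoint? C9-C6 is half changed at 58% of the stretch of the path in which the bonds change, and O3-C7 is half changed at 60% of that stretch.

Check the pairs once more, C9 with C6 and O3 with C7: how short are they near the close of the stretch? Once 97% of the stretch of the path in which the bonds change lies behind, the electronic energy at B3LYP-D3(BJ)/def2-SVP in the gas phase has come to 9.0 kcal/mol below the complex of the two partners; C9-C6 measures 1.66 Å (bond order 0.91), O3-C7 measures 1.58 Å (0.83).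

From the point at 97% of that stretch the energy has 10.8 kcal/mol yet to fall to the minimum at the product end of the path. The calculation assigns the step a reaction energy that comes to -19.8 kcal/mol in electronic energy between the minima at the two ends of the path at B3LYP-D3(BJ)/def2-SVP in the gas phase.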